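All the forecaster could see was the drawn structures, the bonds that change and the question put to it; no computed number reached it. This is what it looked at: `CC(=O)/[CH:6]=[N+:1](\C)[CH2-:3].C1CC1[CH:9]=[CH2:4]>>CC(=O)[C@@H:6]1[N:1](C)[CH2:3][CH2:4][C@H:9]1C1CC1`. The step drawn here, read from left to right, is a 1,3-dipolar cycloaddition of an azomethine ylide to an alkene. Partner A is `[CH2-:3]/[N+:1](C)=[CH:6]/C(C)=O`, which bears N1, C3 and C6, and partner B is `[CH2:4]=[CH:9]C1CC1`, which bears C4 and C9.

Start with partner A. N1 bears the positive formal charge and a methyl group. C3 is a bare methylene end with the negative formal charge. C6 is the other carbon on N1, and it carries the acetyl group. In partner B, C4 is the unsubstituted end of the double bond and C9 carries the cyclopropyl ring. The drawing asks for two new bonds, C3-C4 and C6-C9. C9-C4 drops to a single bond, and so does N1-C6. The product is a five-membered ring with one nitrogen in it, and the acetyl group and the cyclopropyl ring are attached to neighbouring ring carbons.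

The forecaster reasoned that C3 and C4 would be the best-matched pair, with the negative charge on C3 and no substituent at either end. It thought C3-C4 would be the shorter of the two forming bonds. The acetyl group should pull charge away from C6, and the cyclopropyl ring on C9 should get in the way. The forecaster concluded that C6-C9 would stay noticeably longer. The forecaster judged that the alkene would offer little pull, lacking any electron-withdrawing group. The forecaster reasoned that a reactive ylide and some attraction between the cyclopropyl ring and the ylide backbone should help the climb. The forecaster pictured the transition state as central, about midway between the separated molecules and the ring.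

Now the calculation. Along the path the bonds change in one stage. The optimised transition state has C3-C4 at 2.19 Å at the transition state. The forecast of 2.20 Å for C3-C4 came out 0.01 Å too long, which counts as a hit. The other forming bond stands in the same structure, with C6-C9 at 2.61 Å. The forecast of 2.48 Å for C6-C9 came out 0.13 Å too short, which counts as a hit. The finished ring has C6-C9 at 1.55 Å at the product end of the path and C3-C4 at 1.55 Å.

Lengths are one ruler, and bond orders are another. For this second ruler, the charges are IAO charges and the bond orders are of Wiberg's kind, in the IAO basis, at B3LYP-D3(BJ)/def2-SVP. The saddle point carries a bond order of 0.37 for C3-C4 at the transition state, beside a bond order of 0.21 for C6-C9. The bonds inside the partners respond as well, with a bond order of 1.58 for C9-C4 and a bond order of 1.35 for C3-N1. Measured against the finished ring, C6-C9 has made 21% of its change in bond order, and C3-C4 has made 36% of its change in bond order. Averaged over the pair, the two forming bonds have made 28% of their change in bond order on average. The blind forecast that the transition state would be central does not hold: the transition state is early.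

Turning to the frontier orbitals, partner A has the HOMO of partner A at -5.2 eV at B3LYP-D3(BJ)/def2-SVP and the LUMO of partner A at -1.5 eV at B3LYP-D3(BJ)/def2-SVP. Partner B has the HOMO of partner B at -6.6 eV at B3LYP-D3(BJ)/def2-SVP and the LUMO of partner B at 0.4 eV at B3LYP-D3(BJ)/def2-SVP. Set across from one another, the gap from the HOMO of partner A to the LUMO of partner B at B3LYP-D3(BJ)/def2-SVP, 5.6 eV, is larger than the gap from the HOMO of partner B to the LUMO of partner A at B3LYP-D3(BJ)/def2-SVP, 5.1 eV. Between the two molecules, partner A has given up 0.04 e of charge at the transition state, and partner B has taken up 0.04 e of charge at the transition state.

Energies come last. For these, unless something else is named, barriers are counted from the separated molecules and given in electronic energy, in the gas phase, at PBE0-D3(BJ)/def2-TZVP//B3LYP-D3(BJ)/def2-SVP. Bending each molecule into its shape at the saddle point has a price. The electronic distortion energy of partner B at B3LYP-D3(BJ)/def2-SVP in the gas phase, 6.7 kcal/mol, is smaller than that of partner A, 9.0 kcal/mol. Set against that price stands an electronic interaction energy of -14.9 kcal/mol between the two distorted partners at the transition state at B3LYP-D3(BJ)/def2-SVP in the gas phase. Across the whole step, the calculation arrives at a reaction energy that comes to -58.0 kcal/mol between the separate, relaxed molecules of the two sides, in electronic energy at PBE0-D3(BJ)/def2-TZVP//B3LYP-D3(BJ)/def2-SVP in the gas phase. A first figure for the climb is a barrier of 9.3 kcal/mol above the separated molecules, in electronic energy at B3LYP/6-31G(d)//B3LYP-D3(BJ)/def2-SVP in the gas phase. The second figure for the climb is a barrier of 2.0 kcal/mol above the separated molecules, in electronic energy at PBE0-D3(BJ)/def2-TZVP//B3LYP-D3(BJ)/def2-SVP in the gas phase. The blind forecast of 13.0 kcal/mol for the barrier in electronic energy above the separated molecules at PBE0-D3(BJ)/def2-TZVP//B3LYP-D3(BJ)/def2-SVP in the gas phase came out 11.0 kcal/mol too high.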